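Bonds to be made and broken stand in the reaction as drawn, `C[B:3](C)[O:2][CH:4]=[CH2:1].Fc1ccc([CH:7]=[O:5])cc1>>C[B:3](C)[O:5][C@@H:7](c1ccc(F)cc1)[CH2:1][CH:4]=[O:2]`: C1-C7 and B3-O5 form, and O2-B3 breaks. As drawn, from left to right, this step is an aldol addition of a boron enolate to an aldehyde over a ring of six in which boron passes from the enolate's oxygen to the aldehyde's. The left side holds two molecules. In the enolate, C1 is a methylene end, double-bonded to C4. C4 carries one hydrogen and O2, and O2 links C4 to B3, which bears two methyl groups. The aldehyde partner is para-fluorobenzaldehyde. Its formyl carbon C7 carries one hydrogen and the benzene ring and is double-bonded to O5, and the fluorine stands on the ring carbon opposite the one bonded to C7. The right side holds a single molecule, an open chain with an aldehyde at one end and a boron-oxygen unit at the other. C4-O2 rises to a double bond, and C4, still carrying its hydrogen, is now the aldehyde carbon of the product. C1-C4 drops to a single bond, and C1 is a methylene group between C4 and C7. O5-C7 drops to a single bond, and O5 links C7 to B3. C7 has four different substituents in the product: O5, C1, one hydrogen and the fluorinated ring. It is a stereocentre, and the product is drawn with one configuration there. By reaction energy is meant the difference between the separate, relaxed molecules of the two sides; the two levels differ in how the energy is computed, not in the structures: the geometries are those of B3LYP-D3(BJ)/def2-SVP; all energies are electronic energies in the gas phase. At B3LYP-D3(BJ)/def2-SVP this step's reaction energy is -23.4 kcal/mol; at B3LYP-D3(BJ)/def2-TZVP it is -18.7 kcal/mol: the reaction energy shifts by +4.7 kcal/mol. In this class, with 70 steps counted, the shift has its median at +5.0 kcal/mol; +4.2 kcal/mol to +5.8 kcal/mol holds eight of ten; this step is among those counted and lies inside that span. For a further step in this class, add 5.0 kcal/mol to its reaction energy at B3LYP-D3(BJ)/def2-SVP to estimate the one at B3LYP-D3(BJ)/def2-TZVP, give or take 0.8 kcal/mol, as far as that span reaches from the median; that margin is on the change of level alone. On this step: -23.4 kcal/mol plus 5.0 kcal/mol gives -18.4 kcal/mol; at B3LYP-D3(BJ)/def2-TZVP the calculation gives -18.7 kcal/mol, 0.3 kcal/mol away, inside the margin; if the 5.0 kcal/mol is left out, the gap comes to 4.7 kcal/mol.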